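The bonds to be made and broken, by their atom labels, stand in this reaction: `CC[CH:5]=[C:9]=O.CCO[CH:1]=[CH2:7]>>CCO[C@@H:1]1[C@H:5](CC)[C:9](=O)[CH2:7]1`. As drawn, from left to right, this step is a [2+2] cycloaddition of a ketene with an alkene to a cyclobutanone.

Two bonds form, C5-C1 and C9-C7, and each joins a carbon of one starting molecule to a carbon of the other. Nothing is cut outright: C5-C9 drops to a single bond, and C7-C1 drops to a single bond. On the left stand ethylketene and ethyl vinyl ether. In ethylketene the ethyl group and one hydrogen sit on C5, and the ketene oxygen sits on C9. In ethyl vinyl ether the ethoxy group and one hydrogen sit on C1, and C7 is the methylene end of the double bond. On the right stands a single molecule, a cyclobutanone, whose ring of four carbons runs C1, C5, C9, C7. C9 is its ketone carbon. The new bond C5-C1 places the carbon with the ethyl group directly beside the carbon with the ethoxy group, and the new bond C9-C7 places the ketone carbon beside the methylene. C1 and C5 are stereocentres in the product, and the drawing gives each a defined configuration.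

The two reaction energies told here are taken between the separate, relaxed molecules of the two sides, as the product side's energy less the reactant side's; in this class two molecules become one; the level is B3LYP-D3(BJ)/def2-SVP in the gas phase, for geometries and harmonic frequencies too; free energies are for ideal gases at 298.15 K, each species at 1 atm. The electronic reaction energy of this step, -25.4 kcal/mol, becomes -9.5 kcal/mol in free energy: the correction amounts to +15.9 kcal/mol. +13.4 kcal/mol is the entropy term by itself: two freely moving molecules have become one, which trades translation and rotation for vibration; zero-point energy and thermal enthalpy make up the other +2.5 kcal/mol of the correction. Taking every class together, over 22,021 computed steps in which two molecules become one, none larger than 28 non-hydrogen atoms, the corrections have their median at +18.1 kcal/mol; +16.1 kcal/mol to +19.7 kcal/mol holds four in five; for a similar step of a class not counted here: add 18.1 kcal/mol to its electronic reaction energy; margin 2.0 kcal/mol. The margin is too narrow for some kinds of joining, though, whose correction is only about 15 kcal/mol. For the 85 steps counted in this class alone the correction has a median of +17.1 kcal/mol and spans +16.0 kcal/mol to +18.3 kcal/mol in four cases of five; this step lies under that range. On a further step of the class the estimate of the reaction energy in free energy is its electronic reaction energy plus 17.1 kcal/mol, give or take 1.2 kcal/mol, that range's farthest reach from its median; the two margins come from how far the corrections scatter; the error of the level itself is in neither. This step by the coarser rule: -7.3 kcal/mol, against -9.5 kcal/mol from the calculation, a gap of 2.2 kcal/mol, outside that rule's margin of 2.0 kcal/mol. The class's rule, worked likewise: -25.4 kcal/mol plus 17.1 kcal/mol gives -8.3 kcal/mol, 1.2 kcal/mol from the computed -9.5 kcal/mol, inside the class's margin of 1.2 kcal/mol; on this step the class's rule is the closer of the two; a step beyond the end of the class's range that lies nearer the median can still lie inside the class's margin, which is that range's longer side.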